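The 4-pyridyl member: `CO[C:1]([O:2][CH2:3][C:9](c1ccncc1)=[CH2:6])=[S:5]>>CO[C:1](=[O:2])[S:5][CH2:6][C:9](c1ccncc1)=[CH2:3]`. The phenyl member: `CO[C:1]([O:2][CH2:3][C:9](c1ccccc1)=[CH2:6])=[S:5]>>CO[C:1](=[O:2])[S:5][CH2:6][C:9](c1ccccc1)=[CH2:3]`.

The pair shown is made of two reactions of a single class: each time, from left to right as drawn, a [3,3] rearrangement of an O-allylic thiono compound to the S-allylic thiolo compound, drawn as one step.

The single change between the two structures is the group on C9: the 4-pyridyl member carries a 4-pyridyl ring there, and the phenyl member carries a phenyl ring. The ring atom opposite the point of attachment is a nitrogen atom in the 4-pyridyl member and a carbon atom in the phenyl member. On the left-hand side of each reaction stands the O-allylic thiono compound, in which O2 links C1 to the allylic carbon C3 and C6 is the terminal methylene. On the right-hand side stands the S-allylic thiolo compound, in which S5 links C1 to the allylic carbon C6 and C3 is the terminal methylene. In both reactions, S5-C6 is the new bond on the right-hand side and O2-C3 is lost. C1-O2 rises to a double bond and S5-C1 drops to a single bond. C3-C9 rises to a double bond and C9-C6 drops to a single bond. On each side the changed group is bonded directly to C9, an atom whose bonds change.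

Lower means more negative or less positive, and a lower member is named only where the two differ by more than 1.0 kcal/mol; the level B3LYP-D3(BJ)/def2-SVP and the gas phase are common to the four reaction energies; either member's reaction energy is a difference between the reactant and the product, each at its lowest located minimum: right-hand side less left-hand side; reactants and products keep the structures optimised at B3LYP-D3(BJ)/def2-SVP, where their harmonic frequencies are computed as well; free energy is meant at 298.15 K, with each molecule as an ideal gas at 1 atm.

In electronic energy the reaction energy of the 4-pyridyl member is -17.9 kcal/mol and that of the phenyl member -15.0 kcal/mol: a difference of 2.9 kcal/mol, and the 4-pyridyl member lies lower.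

The 4-pyridyl member's reaction energy in free energy amounts to -18.7 kcal/mol, the phenyl member's to -15.7 kcal/mol, so that the 4-pyridyl member lies 3.0 kcal/mol lower.

Run the phenyl member's reaction forwards and the 4-pyridyl member's backwards, on paper: the energy of that exchange is the phenyl member's reaction energy less the 4-pyridyl member's.

The shifts from electronic energy to free energy are -0.8 kcal/mol (the 4-pyridyl member) and -0.7 kcal/mol (the phenyl member); the difference reads +2.9 kcal/mol in electronic energy and +3.0 kcal/mol in free energy and so changes by 0.1 kcal/mol.

In this class, where 155 pairs of 135 reactions are counted, a pair's difference changes by a median of 0.6 kcal/mol, against 0.9 kcal/mol for a reaction energy alone, both as sizes; in eight pairs out of ten the change is 1.2 kcal/mol or less; a lower member can be named in electronic energy in 72 pairs: in free energy the same member is lower in 55, the other in 1, and the call is too close in 16; the pairs counted for the class include this pair.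

On a further pair from this class, estimate the difference in free energy by the one in electronic energy; eight times out of ten the two lie within 1.2 kcal/mol; of the 72 ranked pairs the ranking survives in 55; for a single reaction energy the median shift is 0.9 kcal/mol: above a difference's 0.6 kcal/mol, yet under twice that; whether the harmonic treatment is right in itself, these counts do not say.

Held against that rule, this pair's difference changes by 0.1 kcal/mol, within the rule's 1.2 kcal/mol; in electronic energy as in free energy, the lower reaction energy belongs to the 4-pyridyl member.

How often such an estimate holds was counted on some computed cases of the class; for further cases it may hold less often.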